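`c1ccc([N+:4](=[CH2:9])[O-:7])cc1.CO[CH:1]=[CH2:5]>>CO[C@H:1]1[CH2:9][N:4](c2ccccc2)[O:7][CH2:5]1`

`CC[N+:4](=[CH2:9])[O-:7].CO[CH:1]=[CH2:5]>>CC[N:4]1[CH2:9][C@H:1](OC)[CH2:5][O:7]1`

The two reactions shown share their class: either one, taken from left to right as drawn, is a 1,3-dipolar cycloaddition of a nitrone to an alkene.

Both the phenyl member and the ethyl member take the same alkene, with a methoxy group on C1 and a methylene end at C5, and both take a nitrone with the same three-atom stretch: the methylene carbon C9 double-bonded to N4, and N4 bonded to O7. On the left-hand side of each reaction stand these two separate molecules, with a formal plus charge on N4 and a formal minus charge on O7. On the right-hand side stands one molecule, a five-membered ring running C1, C9, N4, O7, C5 and back to C1, with no formal charges. Two bonds form, the same pair in both members: C9-C1 and O7-C5. C9-N4 drops to a single bond, and C1-C5 drops to a single bond. The one group that is changed is the substituent on N4: a phenyl ring in the phenyl member, an ethyl group in the ethyl member. On the left-hand side this group is bonded directly to N4, an atom whose bonds change, and N4 links it to C9 and O7. On the right-hand side it stands on N4 as well, now a ring atom between C9 and O7.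

Both reaction energies are defined alike: the difference between the separate, relaxed molecules of the two sides, with the left-hand side subtracted; reactants and products keep the structures optimised at B3LYP-D3(BJ)/def2-SVP, at whichever level their energy is computed; reaction energies are ranked with their signs, the more negative being the lower, and not ranked at 1.0 kcal/mol or less apart; the four reaction energies are electronic energies, computed for the gas phase.

At B3LYP/def2-SVP the phenyl member shows a reaction energy of -24.7 kcal/mol, the ethyl member one of -20.3 kcal/mol; the difference comes to 4.4 kcal/mol, and the lower value belongs to the phenyl member.

At B3LYP-D3(BJ)/def2-SVP, -31.3 kcal/mol is computed as the reaction energy of the phenyl member, -25.8 kcal/mol as that of the ethyl member; the phenyl member's reaction energy is the lower of the two, by 5.5 kcal/mol.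

The difference, the ethyl member's reaction energy less the phenyl member's, is itself a reaction energy: that of a formal exchange, the ethyl member's reaction run forwards and the phenyl member's run backwards.

The step from B3LYP/def2-SVP to B3LYP-D3(BJ)/def2-SVP changes the reaction energy of the phenyl member by -6.6 kcal/mol and that of the ethyl member by -5.5 kcal/mol: the difference goes from +4.4 kcal/mol to +5.5 kcal/mol, a change of 1.1 kcal/mol.

For 542 counted pairs from 654 reactions of the class, the median sizes are 7.2 kcal/mol for the shift of a reaction energy and 0.6 kcal/mol for the change of a difference; in eight pairs out of ten the change stays at 1.2 kcal/mol or less; a lower member can be named at B3LYP/def2-SVP in 382 pairs: at B3LYP-D3(BJ)/def2-SVP the same member is lower in 344, the other in 2, and the call is too close in 36; the pairs counted for the class include this pair.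

If a pair is a new one of this class, the difference at B3LYP/def2-SVP serves as the estimate at B3LYP-D3(BJ)/def2-SVP, to within 1.2 kcal/mol eight times out of ten; in 344 of the 382 ranked pairs the lower member stays the same; single reaction energies are shifted at least twice as much, 7.2 kcal/mol against 0.6 kcal/mol in the median; whether either level is right in itself, these counts do not say.

The rule, applied to this pair, misses by 1.1 kcal/mol, within the 1.2 kcal/mol allowed; the phenyl member stays the lower member, at B3LYP/def2-SVP and at B3LYP-D3(BJ)/def2-SVP.

How often such an estimate holds was counted on some computed cases of the class; for further cases it may hold less often.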